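Notes on this one, for later. The forecaster had the drawn structures to work from, the list of bonds that change, the level, the medium and the question; it had no number from the calculation, no energy, no length, no bond order. The step as drawn: `O=[C:2]1[C@H:7]2[C@H](Br)C[C@H:4]([CH:6]=[CH:8]2)[O:5]1>>O=[C:2]=[O:5].Br[C@@H]1C[CH:4]=[CH:6][CH:8]=[CH:7]1`. As drawn, from left to right, this step is a retro-Diels-Alder loss of carbon dioxide from the bicyclic adduct of a 2-pyrone and an alkene.

Reading the left side first. It holds a six-membered carbocycle carrying a bromine. Going round that ring: C7, the carbon with the bromine, a methylene carbon, C4, C6, C8, and back to C7, with a double bond between C6 and C8. A two-atom bridge spans C7 and C4: C2 bears the carbonyl oxygen and is tied to C7, and O5 links C2 to C4. Two bonds break, C7-C2 and C4-O5. On the right stand carbon dioxide, built from C2, O5 and the carbonyl oxygen, in which O5-C2 has risen to a double bond, and a ring in which C7-C8 and C6-C4 have risen to double bonds and C8-C6 has dropped to a single bond.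

The forecaster reasoned that the two breaking bonds were unequal. It reasoned that the polarised ester-type bond C4-O5 would stretch readily and should be the longer of the two at the saddle point. The stronger carbon-carbon bond C7-C2 was expected to lag and to stay shorter. The forecaster judged that delocalisation over C4, C6, C8 and C7 would keep the barrier below that of a simple bond dissociation, and it guessed a figure from bridged lactones of this sort. The forecaster reasoned that the diene would form only once both bonds were substantially broken, and it concluded that the saddle point should sit roughly midway.

Now the calculation. Unless something else is named, an energy here is an electronic energy at B3LYP-D3(BJ)/def2-TZVP on geometries from B3LYP-D3(BJ)/def2-SVP in the gas phase and a barrier is counted from the reactant at its lowest located minimum. For the whole step there is a reaction energy that comes to -13.5 kcal/mol between the separate, relaxed molecules of the two sides, in electronic energy at B3LYP-D3(BJ)/def2-TZVP//B3LYP-D3(BJ)/def2-SVP in the gas phase.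

Then the climb, with continuum media first. At B3LYP-D3(BJ)/def2-SVP, in electronic energy, a conductor-like polarizable continuum model of acetonitrile in place of the gas phase lowers the barrier, counted from the reactant at its lowest located minimum, by 2.3 kcal/mol. At B3LYP-D3(BJ)/def2-SVP, in electronic energy, a conductor-like polarizable continuum model of toluene in place of the gas phase lowers the barrier, counted from the reactant at its lowest located minimum, by 1.2 kcal/mol. Now the methods, side by side: one set of structures, the saddle point and the minima on both sides as optimised at B3LYP-D3(BJ)/def2-SVP, gives a barrier in electronic energy above the reactant at its lowest located minimum in the gas phase of 30.6 kcal/mol at B3LYP-D3(BJ)/def2-SVP, 40.1 kcal/mol at M06-2X/6-31G(d), 38.0 kcal/mol at ωB97X-D/def2-SVP, 35.7 kcal/mol at ωB97X-D/def2-TZVP and 28.0 kcal/mol at B3LYP-D3(BJ)/def2-TZVP. The blind forecast of 32.0 kcal/mol for the barrier in electronic energy above the reactant at its lowest located minimum at B3LYP-D3(BJ)/def2-TZVP//B3LYP-D3(BJ)/def2-SVP in the gas phase came out 4.0 kcal/mol too high.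

Next the saddle point itself. Charges are IAO charges and bond orders are Wiberg bond orders in the IAO basis, at B3LYP-D3(BJ)/def2-SVP. The carbon-carbon bond of the bridge comes first, with C7-C2 measuring 1.54 Å at the reactant end of the path, then C7-C2 measuring 1.79 Å at the transition state. The forecast of 2.12 Å for C7-C2 came out 0.33 Å too long. On the oxygen side the structures have C4-O5 measuring 1.45 Å at the reactant end of the path, then C4-O5 measuring 2.18 Å at the transition state. The forecast of 2.30 Å for C4-O5 came out 0.12 Å too long, which counts as a hit.

Bond orders give the same saddle point in electronic terms. The bond order of C4-O5 at the transition state, 0.28, is smaller than that of C7-C2, 0.58. Around the ring the optimised structure has a C7-C8 bond order of 1.24 at the transition state, a C6-C4 bond order of 1.42 and a C8-C6 bond order of 1.47. In the departing unit there is an O5-C2 bond order of 1.50. The oxygen O5 carries a charge of -0.34 e on O5 at the reactant end of the path, then a charge of -0.44 e on O5 at the transition state. Its neighbour C2 carries a charge of 0.51 e on C2 at the reactant end of the path, then a charge of 0.52 e on C2 at the transition state.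

How does the path run, and where does the saddle point stand on it? The path has a single stage. Along the path C4-O5 changes before C7-C2. C7-C2 stands at 37% of its change in bond order at the transition state, while C4-O5 stands at 69% of its change in bond order. On average the two breaking bonds stand at 53% of their change in bond order. The two breaking bonds reach the saddle point with a synchronicity of 0.69 at the transition state. The blind forecast that the transition state would be central holds: the saddle point is central. With the geometries unchanged, a better level, ωB97M-V/def2-TZVP, gives this step a barrier of 37.6 kcal/mol and a reaction energy of -4.5 kcal/mol.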